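`F[C:4]F.C[C:6](C)=[CH:5]Br>>C[C:6]1(C)[C:4](F)(F)[C@H:5]1Br`

`F[C:4]F.C[C:6](C)=[CH:5]c1ccoc1>>C[C:6]1(C)[C:4](F)(F)[C@H:5]1c1ccoc1`

The two reactions shown share their class: either one, taken from left to right as drawn, is an addition of a singlet carbene to an alkene (cyclopropanation).

Common to both reactions is the left-hand partner with the carbene carbon C4, which carries two fluorine atoms and no other substituent. Beside it stands an alkene with the double bond C6-C5, in which C6 carries two methyl groups and C5 one hydrogen atom. The alkene differs in a single group, the one on C5: in the bromo member this is a bromine atom, in the 3-furyl member the 3-furyl group, joined to C5 through a ring carbon. Each right-hand side is one molecule built around a three-membered ring. The ring atoms are C4, C5 and C6. Two bonds form, C4-C6 and C4-C5, both at the carbene carbon, and neither member has them on its left-hand side. C6-C5 drops to a single bond and remains in the ring; no bond between labelled atoms is gone. The changed group stands directly on C5 on both sides of each reaction, an atom whose bonds change: C5 belongs to the alkene on the left and to the ring on the right, where C4 is its new neighbour.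

The structures of reactants and products were optimised once, in the gas phase, and both media use them; a difference of 1.0 kcal/mol or less is too close to call; above that, the lower reaction energy is the more negative or less positive one; right-hand side less left-hand side, taken between the separate, relaxed molecules of the two sides: that is either member's reaction energy; what is compared throughout is the electronic reaction energy at B3LYP-D3(BJ)/def2-SVP. The bromo member's reaction energy in the gas phase amounts to -51.8 kcal/mol, the 3-furyl member's to -54.0 kcal/mol: a difference of 2.2 kcal/mol, and the 3-furyl member lies lower. Taken in a conductor-like polarizable continuum model of toluene, the reaction energy is -51.6 kcal/mol in the bromo member's case and -53.5 kcal/mol in the 3-furyl member's; the difference comes to 1.9 kcal/mol, and the lower value belongs to the 3-furyl member. Run the 3-furyl member's reaction forwards and the bromo member's backwards, on paper: the energy of that exchange is the 3-furyl member's reaction energy less the bromo member's. On going from the gas phase to the conductor-like model of toluene the reaction energy of the bromo member shifts by +0.2 kcal/mol, the one of the 3-furyl member by +0.5 kcal/mol; the difference reads -2.2 kcal/mol in the gas phase and -1.9 kcal/mol in the conductor-like model of toluene and so changes by 0.3 kcal/mol. For 106 pairs from 78 reactions of the class, the median sizes are 0.3 kcal/mol for the shift of a reaction energy and 0.1 kcal/mol for the change of a difference; in eight pairs out of ten the change stays at 0.3 kcal/mol or less; a lower member is named in the gas phase in 65 pairs; in the conductor-like model of toluene that member stays lower in 64, gives way in none, and the call is too close in 1; that count includes this pair. If the pair is a new one of this class, the difference in the gas phase is kept as the estimate in the conductor-like model of toluene, with 0.3 kcal/mol either way covering eight cases out of ten; of the 65 ranked pairs the ranking survives in 64; for a single reaction energy the median shift is 0.3 kcal/mol, two times the difference's 0.1 kcal/mol or more; what is measured is the change of medium, not the error of the continuum model. This pair's own difference changes by 0.3 kcal/mol between the two settings, within the rule's 0.3 kcal/mol; the ranking is the same both times: the 3-furyl member lies lower in the gas phase and in the conductor-like model of toluene.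

How often such an estimate holds was counted on some computed cases of the class; for further cases it may hold less often.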